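`CC(=O)OC[N+:3]([BH3-:6])=[C:8](C)C`

Notes to self: read the drawing before touching any energy. N3 is the hub of this molecule. It carries three groups: B6, C8 and a methylene carbon that ties it through an oxygen to the ester group. N3 is drawn with a formal plus charge and B6 with a formal minus charge. B6 holds three hydrogens, and H6 is the one that moves. C8 is drawn double to N3 and holds two methyl groups, with no hydrogen on it on the left side.

Here is the whole step with its labels: `CC(=O)OC[N+:3]([BH3-:6])=[C:8](C)C>>CC(=O)OC[N:3]([BH2:6])[CH:8](C)C`

On the right side of the arrow, N3 and B6 carry no formal charges, B6 holds two hydrogens, and C8 holds the former H6 next to its two methyl groups. The ester group and its methylene link sit on N3 on both sides.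

As drawn, from left to right, this step is a hydride shift from boron to carbon in the Lewis adduct of a borane and an imine. The step starts from the Lewis adduct of the borane and the imine, and the B-N bond stays; the saddle point and the path are computed here for that adduct alone, in the gas phase.

Reading the two sides against each other: H6-C8 forms, B6-H6 breaks, and C8-N3 drops to a single bond. The one atom that travels is H6, and its two partners are B6 and C8.

Now the conventions for all the numbers below. What follows is electronic energy at B3LYP-D3(BJ)/def2-SVP in the gas phase, with each barrier counted from the minimum at the reactant end of the path, wherever nothing else is named. The bond orders are of Wiberg's kind, in the IAO basis and the charges are IAO charges. The path has a single stage.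

Where on the path does the transition state lie? The transition state comes at 10% of the stretch of the path in which the bonds change.

And where does it stand by the bond orders of the two bonds in play? Early or late is judged here by the bond orders: on average the two forming and breaking bonds have come 11% of their way at the transition state (early under 40%, late over 60%), which makes it early; the place on the way, in per cent of the stretch, is a second measure.

How high does the saddle point stand over the adduct? The calculation puts the climb at a 25.3 kcal/mol barrier at B3LYP-D3(BJ)/def2-SVP in the gas phase, in electronic energy, above the minimum at the reactant end of the path. Beside it stands a 23.5 kcal/mol barrier at ωB97M-V/def2-TZVP//B3LYP-D3(BJ)/def2-SVP in the gas phase, in electronic energy, above the minimum at the reactant end of the path.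

How long are H6-C8 and B6-H6 along the path? At 10% of the stretch of the path in which the bonds change, the electronic energy at B3LYP-D3(BJ)/def2-SVP in the gas phase is 25.3 kcal/mol above the minimum at the reactant end of the path, with H6-C8 at 1.98 Å (bond order 0.09), B6-H6 at 1.25 Å (0.82).

Stay with H6, now at the other side of the stretch, and read H6-C8 and B6-H6 again. At 96% of that stretch the energy is 4.6 kcal/mol, with H6-C8 at 1.12 Å (bond order 0.87), B6-H6 at 1.95 Å (0.05). The point at 96% of that stretch is not the path's end: its energy stands 29.8 kcal/mol above the minimum at the product end of the path. The step comes out with a reaction energy of -25.2 kcal/mol at B3LYP-D3(BJ)/def2-SVP in the gas phase, in electronic energy, between the minima at the two ends of the path.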